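Let us start with what is drawn. The diene `[CH2:6]=[CH:4][C:1](=[CH2:9])F` carries a fluorine on C1, an inner carbon, and its two methylene ends are C6 and C9. The quinone `O=C1[CH:5]=[CH:8]C(=O)C(Cl)=C1` has two ring double bonds. One bears the chlorine, and the one that reacts, C5-C8, bears only hydrogens, with a carbonyl carbon next to each of its atoms. C6-C5 forms and C9-C8 forms, so a new six-membered ring is fused onto the quinone ring in `O=C1C=C(Cl)C(=O)[C@@H:8]2[CH2:9][C:1](F)=[CH:4][CH2:6][C@H:5]12`. In the drawings C6-C4 drops to a single bond, C1-C9 drops to a single bond and C5-C8 drops to a single bond, while C4-C1 rises to a double bond. The path we look at is the exo one, and its reacting atoms form a ring of six.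

How high should the saddle point lie? The forecaster reasoned that the two carbonyl groups beside the reacting double bond make the quinone a strongly activated partner. It thought that the fluorine would help the diene only marginally, and that the remote chlorine would help slightly. The forecaster argued that the exo arrangement should cost a little extra. For the reaction energy, the forecaster reasoned that trading two pi bonds for two sigma bonds should release plenty of energy, and that the remaining enedione would make up for the conjugation given up.

Now we need a convention: what follows is electronic energy at ωB97M-V/def2-TZVP on geometries from B3LYP-D3(BJ)/def2-SVP in the gas phase wherever nothing else is named, with each barrier counted from the separated molecules. For this saddle point we write down a 17.2 kcal/mol barrier in electronic energy above the separated molecules at ωB97M-V/def2-TZVP//B3LYP-D3(BJ)/def2-SVP in the gas phase. On the barrier height, the blind forecast of 17.0 kcal/mol for the barrier in electronic energy above the separated molecules at ωB97M-V/def2-TZVP//B3LYP-D3(BJ)/def2-SVP in the gas phase came out 0.2 kcal/mol too low, which counts as a hit. Between the two sides the calculation finds a reaction energy of -44.9 kcal/mol in electronic energy between the separate, relaxed molecules of the two sides at ωB97M-V/def2-TZVP//B3LYP-D3(BJ)/def2-SVP in the gas phase. The blind forecast of -34.0 kcal/mol for the reaction energy in electronic energy between the separate, relaxed molecules of the two sides at ωB97M-V/def2-TZVP//B3LYP-D3(BJ)/def2-SVP in the gas phase came out 10.9 kcal/mol too high.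

We keep the geometries and change only the level: on the geometries optimised at B3LYP-D3(BJ)/def2-SVP, the saddle point's and those of the minima on both sides, the barrier in electronic energy above the separated molecules in the gas phase comes to 10.8 kcal/mol at B3LYP-D3(BJ)/def2-SVP, 20.7 kcal/mol at B3LYP/6-31G(d), 10.0 kcal/mol at B3LYP-D3(BJ)/6-31G(d), 14.3 kcal/mol at M06-2X/6-311+G(d,p) and 17.2 kcal/mol at ωB97M-V/def2-TZVP. Against the geometry's own level, in electronic energy in the gas phase, the change from B3LYP-D3(BJ)/def2-SVP to B3LYP/6-31G(d)//B3LYP-D3(BJ)/def2-SVP raises the barrier, counted from the separated molecules, by 9.8 kcal/mol. With the dispersion-corrected variant, in electronic energy in the gas phase, the change from B3LYP-D3(BJ)/def2-SVP to B3LYP-D3(BJ)/6-31G(d)//B3LYP-D3(BJ)/def2-SVP moves the barrier, counted from the separated molecules, by 0.8 kcal/mol, which counts as about the same. Next on the board, in electronic energy in the gas phase, the change from B3LYP-D3(BJ)/def2-SVP to M06-2X/6-311+G(d,p)//B3LYP-D3(BJ)/def2-SVP raises the barrier, counted from the separated molecules, by 3.5 kcal/mol.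

The media come at the end. For acetonitrile, going from the gas phase to a conductor-like polarizable continuum model of acetonitrile at B3LYP-D3(BJ)/def2-SVP, in electronic energy, moves the barrier, counted from the separated molecules, by 0.9 kcal/mol, which counts as about the same, and going from the gas phase to the SMD (solvation model based on density) continuum model of acetonitrile at B3LYP-D3(BJ)/def2-SVP, in electronic energy, lowers the barrier, counted from the separated molecules, by 1.2 kcal/mol. For toluene, going from the gas phase to a conductor-like polarizable continuum model of toluene at B3LYP-D3(BJ)/def2-SVP, in electronic energy, moves the barrier, counted from the separated molecules, by 0.5 kcal/mol, which counts as about the same, and going from the gas phase to the SMD (solvation model based on density) continuum model of toluene at B3LYP-D3(BJ)/def2-SVP, in electronic energy, moves the barrier, counted from the separated molecules, by 0.0 kcal/mol, which counts as about the same.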